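In `C[Si](C)(C)O[C@@H:2]1[CH:7]=[CH:9][CH2:6][S:4]1(=O)=O>>C[Si](C)(C)O/[CH:2]=[CH:7]\[CH:9]=[CH2:6].O=[S:4]=O`, the bonds that have to break are C2-S4 and C6-S4. As drawn, from left to right, this step is a cheletropic loss of sulfur dioxide from a 3-sulfolene to a diene. The reactant, `C[Si](C)(C)O[C@@H:2]1[CH:7]=[CH:9][CH2:6][S:4]1(=O)=O`, is a cyclic sulfone with a five-membered ring made of one sulfur and four carbons. S4 carries two oxygens and joins the ring ends C2 and C6. C2 is a stereocentre that bears one hydrogen and a trimethylsilyloxy group; C6 is a methylene carbon. Between them stand C7 and C9, joined by the ring's double bond. Two molecules stand on the product side. One is sulfur dioxide, `O=[S:4]=O`, in which S4 has lost both carbon partners and is bonded to its two oxygens alone. The other is the open-chain diene `[CH2:6]=[CH:9]/[CH:7]=[CH:2]\O[Si](C)(C)C`, a four-carbon chain running C2, C7, C9, C6. No pair of atoms unbonded in the reactant is joined in the products. C2-C7 rises to a double bond and C9-C6 rises to a double bond, while C7-C9 drops to a single bond. The trimethylsilyloxy group on C2 stands cis to C9 across the C2-C7 double bond. Electronic energies in the gas phase are used throughout; the geometries come from B3LYP-D3(BJ)/def2-SVP and stay the same at both levels; each reaction energy is taken between the separate, relaxed molecules of the two sides. This step's reaction energy reads 12.2 kcal/mol at M06-2X/def2-TZVP and 12.9 kcal/mol at ωB97M-V/def2-TZVP: a shift of +0.7 kcal/mol. For this class (493 counted steps), the shift has its median at +0.8 kcal/mol; +0.4 kcal/mol to +1.5 kcal/mol holds eight of ten; this step is among those counted and lies inside that span. Given a further step of the class, the reaction energy at ωB97M-V/def2-TZVP is estimated as the one at M06-2X/def2-TZVP plus 0.8 kcal/mol; 0.7 kcal/mol is the margin, as far as that span reaches from the median; what the margin covers is the shift's spread among the counted steps, not the error of either level. For this step the rule yields 12.2 kcal/mol plus 0.8 kcal/mol, that is 13.0 kcal/mol; the value computed at ωB97M-V/def2-TZVP is 12.9 kcal/mol, a gap of 0.1 kcal/mol, inside the margin.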